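The alkyne `COC(OC)[C:5]#[CH:9]` carries a dimethoxymethyl group on its internal carbon C5 and a hydrogen on its terminal carbon C9. In the partner `[CH:6]#[N+:4][CH2-:8]`, C6 bears a hydrogen and is triply bonded to the positively charged N4, and the negatively charged methylene end C8 stands on the other side of N4. The step as drawn is `[CH:6]#[N+:4][CH2-:8].COC(OC)[C:5]#[CH:9]>>COC(OC)[C:5]1=[CH:9][CH:6]=[N:4][CH2:8]1`. The step drawn here, read from left to right, is a 1,3-dipolar cycloaddition of a nitrile ylide to an alkyne. Two bonds form, C6-C9 and C8-C5. The product `COC(OC)C1=CC=NC1` holds a five-membered ring, with the dimethoxymethyl group still attached.

The forecaster reasoned that a nitrile ylide is a high-energy dipole. It expected a low barrier for addition to an unactivated alkyne. The forecaster argued that trading two pi bonds for two new sigma bonds should release a great deal of energy. The reaction energy should therefore be strongly negative.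

How high is the climb to the saddle point? What follows is electronic energy at ωB97M-V/def2-TZVP on geometries from B3LYP-D3(BJ)/def2-SVP in the gas phase wherever nothing else is named, with each barrier counted from the separated molecules. The calculation gives a 6.3 kcal/mol barrier in electronic energy above the separated molecules at ωB97M-V/def2-TZVP//B3LYP-D3(BJ)/def2-SVP in the gas phase for this step. The blind forecast of 8.0 kcal/mol for the barrier in electronic energy above the separated molecules at ωB97M-V/def2-TZVP//B3LYP-D3(BJ)/def2-SVP in the gas phase came out 1.7 kcal/mol too high, which counts as a hit.

The minimum at the reactant end of the path is a second starting point, the complex of the two partners. The same saddle point carries a 10.9 kcal/mol barrier in electronic energy above the complex of the two partners at ωB97M-V/def2-TZVP//B3LYP-D3(BJ)/def2-SVP in the gas phase. Counted from the complex of the two partners the barrier in electronic energy at B3LYP-D3(BJ)/def2-SVP in the gas phase is 6.3 kcal/mol higher than counted from the separated molecules. The depth of the complex is no sharp number here: in a double-zeta basis close partners borrow each other's basis functions, and that lowers both the complex and the transition state by a few kcal/mol against the separated molecules.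

Next, the geometries stay fixed and the method changes. On the geometries optimised at B3LYP-D3(BJ)/def2-SVP, the saddle point's and those of the minima on both sides, the barrier in electronic energy above the separated molecules in the gas phase comes to 3.5 kcal/mol at B3LYP-D3(BJ)/def2-SVP, 8.0 kcal/mol at B3LYP/6-31G(d), 2.5 kcal/mol at PBE0-D3(BJ)/def2-SVP and 6.3 kcal/mol at ωB97M-V/def2-TZVP. In electronic energy in the gas phase, the change from B3LYP-D3(BJ)/def2-SVP to B3LYP/6-31G(d)//B3LYP-D3(BJ)/def2-SVP raises the barrier, counted from the separated molecules, by 4.5 kcal/mol.

Continuum solvent comes last, in two models for each of two solvents. Going from the gas phase to a conductor-like polarizable continuum model of acetonitrile at B3LYP-D3(BJ)/def2-SVP, in electronic energy, raises the barrier, counted from the separated molecules, by 2.8 kcal/mol; going from the gas phase to the SMD (solvation model based on density) continuum model of acetonitrile at B3LYP-D3(BJ)/def2-SVP, in electronic energy, raises the barrier, counted from the separated molecules, by 2.2 kcal/mol. Going from the gas phase to a conductor-like polarizable continuum model of toluene at B3LYP-D3(BJ)/def2-SVP, in electronic energy, raises the barrier, counted from the separated molecules, by 1.5 kcal/mol; going from the gas phase to the SMD (solvation model based on density) continuum model of toluene at B3LYP-D3(BJ)/def2-SVP, in electronic energy, raises the barrier, counted from the separated molecules, by 1.1 kcal/mol.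

Where does the step lead? The path ends with a reaction energy of -94.0 kcal/mol in electronic energy between the minima at the two ends of the path at ωB97M-V/def2-TZVP//B3LYP-D3(BJ)/def2-SVP in the gas phase. The same two minima show a reaction energy of -90.3 kcal/mol in electronic energy between the minima at the two ends of the path at B3LYP-D3(BJ)/def2-SVP in the gas phase. The separate molecules give a reaction energy of -98.6 kcal/mol in electronic energy between the separate, relaxed molecules of the two sides at ωB97M-V/def2-TZVP//B3LYP-D3(BJ)/def2-SVP in the gas phase. The blind forecast of -68.0 kcal/mol for the reaction energy in electronic energy between the separate, relaxed molecules of the two sides at ωB97M-V/def2-TZVP//B3LYP-D3(BJ)/def2-SVP in the gas phase came out 30.6 kcal/mol too high.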